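Which bonds are made and broken between the labelled atoms in `C/[N:8]=[C:3](\C)[O:1][C:9](=O)c1cccnc1>>C[N:8]([C:3](C)=[O:1])[C:9](=O)c1cccnc1`, and what sits at those atoms? As drawn, from left to right, this step is a Mumm rearrangement. N8-C9 forms and O1-C9 breaks, and C9 passes from O1 to N8. C3-O1 rises to a double bond and C3-N8 drops to a single bond. In the reactant, O1 bridges two carbons. C3, one of them, carries a methyl group and a double bond to N8, whose only other partner is a methyl group. C9, the other, is a carbonyl carbon joined to a six-membered pyridine ring at the position meta to the ring nitrogen. The product is an imide: N8 bears three carbon partners, namely its methyl group, C3 and C9. C3 is there the carbon of an acetyl group, with O1 as its carbonyl oxygen, and C9 is the carbon of a pyridinecarbonyl group. No atom on either side carries a formal charge. As its zero a barrier has the reactant at its lowest located minimum; the barriers told here are electronic energies, all at B3LYP-D3(BJ)/def2-SVP; a solvent model enters by single points alone, on the geometries optimised in the gas phase. From a conductor-like polarizable continuum model of acetonitrile to the SMD (solvation model based on density) continuum model of acetonitrile this step's barrier goes from 18.8 kcal/mol to 18.4 kcal/mol: a change of -0.4 kcal/mol. Across the 155 steps counted in this class, the median shift of the barrier is -0.5 kcal/mol; eight of ten lie between -0.8 kcal/mol and -0.3 kcal/mol; this step belongs to those counted and lies within that span. For a further step that belongs to this class, take 0.5 kcal/mol off the value in the conductor-like model of acetonitrile, and the result estimates that step's barrier in the SMD model of acetonitrile, the margin being 0.3 kcal/mol (so far does the span reach from its median); the margin tells how well the one model's barrier can stand in for the other's, nothing on either model's accuracy; the margin of this class is larger than half of its median shift (0.3 kcal/mol against 0.5 kcal/mol): in eight of ten counted steps the barrier shifts the same way, by -0.8 kcal/mol at one end and -0.3 kcal/mol at the other. With this step's own numbers the rule reads 18.8 kcal/mol less 0.5 kcal/mol, or 18.3 kcal/mol; computed in the SMD model of acetonitrile, the barrier is 18.4 kcal/mol, and that leaves 0.1 kcal/mol, inside the margin; without the 0.5 kcal/mol of the rule the gap is 0.4 kcal/mol.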